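`[F:7][C:9][F:3].Brc1ccc([C:5]#[C:8]c2ccccc2)cc1`

At what point on its path does the saddle point of this step stand, and how does that compare with other steps of its class? At the reactant end of the path, before any bond has started to change, there are two partners. One is a carbon atom, C9, bonded to F7 and F3 and to nothing else. The other is an alkyne whose triple bond joins C5 and C8. The reaction as drawn is `[F:7][C:9][F:3].Brc1ccc([C:5]#[C:8]c2ccccc2)cc1>>Brc1ccc([C:5]2=[C:8](c3ccccc3)[C@@:9]2([F:7])[F:3])cc1`. The step drawn here, read from left to right, is an addition of a singlet carbene to an alkyne (a cyclopropene forms).

The account starts at C9. In the reactant this atom has two neighbours, F7 and F3. These two fluorine atoms are its only groups, and both are still on it in the product. Each alkyne carbon bears one aryl group. C5 carries a phenyl ring with a bromine atom at the position opposite its point of attachment, and C8 carries a plain phenyl ring. Neither alkyne carbon bears a hydrogen atom. The two ends of the triple bond thus differ by that one bromine atom.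

Two bonds form in this step, and both start from C9: C9-C5 is a new bond, and C9-C8 is a new bond. C5-C8 is drawn as a triple bond on the left of the arrow and as a double bond on the right. F7-C9 and C9-F3 are drawn as single bonds on both sides.

Counting neighbours around each reacting atom gives the connectivity of the product. C9 goes from two neighbours to four: F7, F3, C5 and C8. C5 keeps its brominated aryl group, C8 keeps its phenyl group, and each of them gains C9 as a neighbour. Every atom of both partners is found in the product.

The product holds a three-membered ring. Its members are C5, C8 and C9, with the double bond between C5 and C8 and both fluorine atoms on C9. The two aryl groups stand outside this ring, one on each doubly bonded carbon. Both new bonds end at one atom, so the question of how far the step has come at its saddle point is a question about C9-C5 and C9-C8.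

At B3LYP-D3(BJ)/def2-SVP in the gas phase: electronic energies, counted from the complex of the two partners; a bond's progress is the share made of its change in Wiberg bond order between the path's two ends. 5.7 kcal/mol is the barrier, -52.6 kcal/mol the reaction energy. At the saddle point C9-C5 measures 2.53 Å (bond order 0.21) and C9-C8 measures 2.10 Å (bond order 0.32). There the two forming bonds have come 25% of their way on the mean; in its class, 45 steps computed alike, the median is 26% and eight of ten lie between 18% and 31%: this step lies inside that span. Up to a reaction energy of -66.8 kcal/mol, their median, these steps make up the more downhill half, with saddle points at a median of 26%; the other half at 24%: 2 points apart, the more downhill half the further along, but step by step the tie runs the other way (a correlation of +0.56 between reaction energy and progress): in this class the two halves do not part clearly; this step is of the less downhill half. Three classes computed alike, in the order of their median reaction energies, each with that median and with the median of how far the bonds have come at its saddle points: this step's own class, 45 steps: -66.8 kcal/mol, 26%; 415 steps of the kind a 1,3-dipolar cycloaddition of a nitrone to an alkene: -20.9 kcal/mol, 39%; 408 steps of the kind a cheletropic loss of sulfur dioxide from a 3-sulfolene to a diene: +1.1 kcal/mol, 54%. In this step's class the bonds have come within 8 points of the class's median in eight of ten or more of the steps: so much to allow for on a next step of the class. At the more reliable ωB97M-V/def2-TZVP the median reaction energy for the cheletropic loss of sulfur dioxide from a 3-sulfolene to a diene would be about +14 kcal/mol in place of +1.1 kcal/mol.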